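`CC1(c2c(F)c(F)c(F)c(F)c2F)C[C:1](=[O+:6][O-:3])C1`

Let us begin with what the drawing hands us. C1 is a member of a four-membered ring, and a methylene group stands on each side of it. The ring carbon across from C1 carries a methyl group and a pentafluorophenyl group. C1 also carries a chain of two oxygens: O6, with the formal positive charge, is double-bonded to C1, and O3, at the end of the chain, has the formal negative charge. Here is the change we want to think through:

`CC1(c2c(F)c(F)c(F)c(F)c2F)C[C:1](=[O+:6][O-:3])C1>>C[C@]1(c2c(F)c(F)c(F)c(F)c2F)C[C@@:1]2(C1)[O:6][O:3]2`

As drawn, from left to right, this step is a closure of a carbonyl oxide to a dioxirane.

The product holds a three-membered ring of C1, O6 and O3. C1-O3 forms, and C1-O6 drops to a single bond. We take the saddle point and the minima on both sides as optimised at B3LYP-D3(BJ)/def2-SVP in the gas phase, and every other level here is a single point on those geometries. How high is the barrier to this closure? And how far does that number differ from level to level?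

Unless something else is named, an energy here is an electronic energy at B3LYP-D3(BJ)/def2-SVP in the gas phase and a barrier is counted from the reactant at its lowest located minimum. On the geometry's own level, the calculation finds a 19.2 kcal/mol barrier above the reactant at its lowest located minimum, in electronic energy at B3LYP-D3(BJ)/def2-SVP in the gas phase. We write the remaining levels on the board one name at a time. The same hybrid name with the other basis set gives an 18.1 kcal/mol barrier above the reactant at its lowest located minimum, in electronic energy at B3LYP-D3(BJ)/6-31G(d)//B3LYP-D3(BJ)/def2-SVP in the gas phase. The next name starts with an 18.9 kcal/mol barrier above the reactant at its lowest located minimum, in electronic energy at M06-2X/6-31G(d)//B3LYP-D3(BJ)/def2-SVP in the gas phase. Beside it we write a 19.0 kcal/mol barrier above the reactant at its lowest located minimum, in electronic energy at M06-2X/def2-TZVP//B3LYP-D3(BJ)/def2-SVP in the gas phase. The last name opens with a 19.6 kcal/mol barrier above the reactant at its lowest located minimum, in electronic energy at ωB97X-D/def2-SVP//B3LYP-D3(BJ)/def2-SVP in the gas phase. Its partner on the board is an 18.7 kcal/mol barrier above the reactant at its lowest located minimum, in electronic energy at ωB97X-D/def2-TZVP//B3LYP-D3(BJ)/def2-SVP in the gas phase.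

Now the product end of the path, in the same order. The geometry's own level has a reaction energy of -22.6 kcal/mol between the reactant and the product, each at its lowest located minimum, in electronic energy at B3LYP-D3(BJ)/def2-SVP in the gas phase. Next we write a reaction energy of -23.3 kcal/mol between the reactant and the product, each at its lowest located minimum, in electronic energy at B3LYP-D3(BJ)/6-31G(d)//B3LYP-D3(BJ)/def2-SVP in the gas phase. Then comes a reaction energy of -30.7 kcal/mol between the reactant and the product, each at its lowest located minimum, in electronic energy at M06-2X/6-31G(d)//B3LYP-D3(BJ)/def2-SVP in the gas phase. Beside it stands a reaction energy of -28.0 kcal/mol between the reactant and the product, each at its lowest located minimum, in electronic energy at M06-2X/def2-TZVP//B3LYP-D3(BJ)/def2-SVP in the gas phase. The last pair opens with a reaction energy of -26.8 kcal/mol between the reactant and the product, each at its lowest located minimum, in electronic energy at ωB97X-D/def2-SVP//B3LYP-D3(BJ)/def2-SVP in the gas phase. It closes with a reaction energy of -25.1 kcal/mol between the reactant and the product, each at its lowest located minimum, in electronic energy at ωB97X-D/def2-TZVP//B3LYP-D3(BJ)/def2-SVP in the gas phase.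

How far does each barrier sit from the one at the geometry's own level? We take the levels in the same order once again. To begin, from B3LYP-D3(BJ)/def2-SVP to B3LYP-D3(BJ)/6-31G(d)//B3LYP-D3(BJ)/def2-SVP the barrier, counted from the reactant at its lowest located minimum, falls by 1.1 kcal/mol; both barriers are in electronic energy in the gas phase. For the next entry, from B3LYP-D3(BJ)/def2-SVP to M06-2X/6-31G(d)//B3LYP-D3(BJ)/def2-SVP the barrier, counted from the reactant at its lowest located minimum, moves by 0.3 kcal/mol: the two values count as about the same; both barriers are in electronic energy in the gas phase. With the other basis set, from B3LYP-D3(BJ)/def2-SVP to M06-2X/def2-TZVP//B3LYP-D3(BJ)/def2-SVP the barrier, counted from the reactant at its lowest located minimum, moves by 0.2 kcal/mol: the two values count as about the same; both barriers are in electronic energy in the gas phase. On to the last pair: from B3LYP-D3(BJ)/def2-SVP to ωB97X-D/def2-SVP//B3LYP-D3(BJ)/def2-SVP the barrier, counted from the reactant at its lowest located minimum, moves by 0.4 kcal/mol: the two values count as about the same; both barriers are in electronic energy in the gas phase. And to finish the board, from B3LYP-D3(BJ)/def2-SVP to ωB97X-D/def2-TZVP//B3LYP-D3(BJ)/def2-SVP the barrier, counted from the reactant at its lowest located minimum, moves by 0.5 kcal/mol: the two values count as about the same; both barriers are in electronic energy in the gas phase.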